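`C[C:6]([CH:3]=[CH2:4])=[CH2:8].N#C[C:2]#[C:7]C#N>>C[C:6]1=[CH:3][CH2:4][C:2](C#N)=[C:7](C#N)[CH2:8]1`

`CC(C)(C)[C:6]([CH:3]=[CH2:4])=[CH2:8].N#C[C:2]#[C:7]C#N>>CC(C)(C)[C:6]1=[CH:3][CH2:4][C:2](C#N)=[C:7](C#N)[CH2:8]1`

One class holds both reactions shown: taken from left to right as drawn, either one is a Diels-Alder reaction with an alkyne as the dienophile.

The methyl member and the tert-butyl member share their alkyne: C2 and C7 are joined by a triple bond, and each carries a cyano group. Alongside it, on the left-hand side of each reaction, stands a diene, with the double bonds C6-C8 and C4-C3 linked through the single bond C3-C6; C4 and C8 are its two methylene ends. The right-hand side of each reaction is one molecule with a six-membered ring, running C6, C3, C4, C2, C7, C8. Two bonds form, C4-C2 and C8-C7, and they join the two molecules of the left-hand side at both ends of the diene. C3-C6 rises to a double bond. C4-C3 drops to a single bond, and C6-C8 drops to a single bond. C2-C7, a triple bond on the left-hand side, is a double bond on the right-hand side. No link between two atoms is gone. The one group that is changed sits on C6: a methyl group in the methyl member, a tert-butyl group in the tert-butyl member. On each side the group is on an atom whose bonds change, and C8, which takes a new bond, is the neighbour of C6.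

Lower means further towards the negative; at 1.0 kcal/mol or less apart, two reaction energies are too close to call; either member's reaction energy is a difference between the separate, relaxed molecules of the two sides: right-hand side less left-hand side; in the solvent model no structure is relaxed again: reactants and products stand as optimised in the gas phase; neither the kind of energy nor the level changes: each number is an electronic reaction energy at B3LYP-D3(BJ)/def2-SVP. The reaction energies in the gas phase are -68.5 kcal/mol (the methyl member) and -71.3 kcal/mol (the tert-butyl member); the tert-butyl member's reaction energy is the lower of the two, by 2.8 kcal/mol. In a conductor-like polarizable continuum model of acetonitrile the methyl member shows a reaction energy of -71.8 kcal/mol, the tert-butyl member one of -74.6 kcal/mol; the tert-butyl member's reaction energy is the lower of the two, by 2.8 kcal/mol. The tert-butyl member's reaction energy less the methyl member's equals the energy of an exchange on paper, in which the tert-butyl member's reaction runs forwards and the methyl member's backwards. Putting the conductor-like model of acetonitrile in place of the gas phase shifts the methyl member's reaction energy by -3.3 kcal/mol and the tert-butyl member's by -3.3 kcal/mol; the difference is -2.8 kcal/mol both times: unchanged to the tenth. For this class the count runs over 67 pairs, which draw on 89 reactions: a pair's difference changes by a median of 0.4 kcal/mol, against 1.1 kcal/mol for a reaction energy alone, both as sizes; in eight pairs out of ten the change is 0.9 kcal/mol or less; a lower member is named in the gas phase in 53 pairs; in the conductor-like model of acetonitrile that member stays lower in 46, gives way in none, and the call is too close in 7; this pair is part of that count. For one more pair from the class, carry the difference in the gas phase over unchanged; eight times out of ten the difference in the conductor-like model of acetonitrile lies within 0.9 kcal/mol of that; in 46 of the 53 ranked pairs the lower member stays the same; single reaction energies are shifted at least twice as much, 1.1 kcal/mol against 0.4 kcal/mol in the median; the 0.9 kcal/mol reflects how the differences scatter, not how accurate the continuum model is. In this pair the difference is the same to the tenth at both settings, within the rule's 0.9 kcal/mol; the tert-butyl member stays the lower member, in the gas phase and in the conductor-like model of acetonitrile.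

How often such an estimate holds was counted on some computed cases of the class; for further cases it may hold less often.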